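What has to be made and what has to be broken in `Fc1ccccc1[C@@H:8]([CH:2]=[CH2:4])[O:6][C:1](C(Cl)(Cl)Cl)=[NH:3]>>Fc1ccccc1/[CH:8]=[CH:2]\[CH2:4][NH:3][C:1](C(Cl)(Cl)Cl)=[O:6]`?

Start with the two bonds at the heart of the question: the new bond is N3-C4, and the bond that is lost is O6-C8.

As drawn, from left to right, this step is a [3,3]-sigmatropic rearrangement of an allylic imidate to an amide (the Overman type).

Each side is a single molecule, and the two molecules are isomers. Take the reactant atom by atom. C8 is a stereocentre as drawn, and it carries four different partners: one hydrogen, O6, a vinyl group made of C2 and C4, and a fluorophenyl ring whose fluorine stands on the ring carbon next to the one bonded to C8. C4 is the methylene end of that vinyl group, and it is bonded to nothing beyond C2 and its two hydrogens. O6 is bonded to two carbons, C8 and C1. C1 bears a trichloromethyl group and has a double bond to N3, and N3 carries one hydrogen.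

Now the product, an open-chain amide. C1-O6 rises to a double bond, and O6 is the carbonyl oxygen, bonded to C1 alone. N3-C1 drops to a single bond, and N3 is bonded to C1, C4 and one hydrogen. C2-C4 drops to a single bond, and C4 is a methylene group between N3 and C2. C8-C2 rises to a double bond, drawn cis, with the fluorophenyl ring on C8 and C4 on C2 on the same side of it. C8 and C2 carry one hydrogen each, and the product has no stereocentre at C8.

Electronic energies in the gas phase are used throughout; the two levels differ in how the energy is computed, not in the structures: the geometries are those of B3LYP-D3(BJ)/def2-SVP; reaction energies are differences between the reactant and the product, each at its lowest located minimum.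

This step's reaction energy is -23.7 kcal/mol at B3LYP-D3(BJ)/def2-SVP and -19.4 kcal/mol at ωB97M-V/def2-TZVP: the reaction energy shifts by +4.3 kcal/mol.

For this class (279 counted steps), the median shift is +2.6 kcal/mol and eight of ten fall between +0.6 kcal/mol and +4.7 kcal/mol; this step is among those counted and lies inside that span.

On a further step of the class, add 2.6 kcal/mol to its reaction energy at B3LYP-D3(BJ)/def2-SVP to estimate the one at ωB97M-V/def2-TZVP; 2.1 kcal/mol is the margin, as far as that span reaches from the median; the margin is on the shift between the two levels alone, not on how accurate either level is.

For this step the rule yields -23.7 kcal/mol plus 2.6 kcal/mol, that is -21.1 kcal/mol; at ωB97M-V/def2-TZVP the calculation gives -19.4 kcal/mol; the two values lie 1.7 kcal/mol apart, inside the margin.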